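Draw the two dienes side by side. `[CH2:5]=[CH:7]/[CH:4]=[CH:6]/C` carries a methyl group on C6, and `[CH2:5]=[CH:7][CH:4]=[CH2:6]` has a hydrogen in that position. Everything else is shared: the partner in both reactions is `C[N:9]=[O:3]`, whose nitrogen also bears a methyl group, and the other diene end, C5, is a methylene end in both members. The reaction joins the ends of the diene to the nitrogen and oxygen of the partner. C5-N9 forms at one end and C6-O3 forms at the other. Meanwhile C7-C4 rises to a double bond, C5-C7 and C4-C6 drop to single bonds, and N9-O3 drops to a single bond. Each product is a six-membered ring with nitrogen and oxygen bonded to each other. The one change therefore sits directly on an atom that gains a bond.

The forecaster reasoned that the diene would act as the donor toward the nitroso group. A methyl group on C6 should push electron density into the diene. That push should also help the bond from C5 to nitrogen. The forecaster expected a penalty from the added substitution at C6 to work against this. It concluded that the electronic gain would outweigh that penalty and that the methyl member would have the lower barrier. It also guessed a figure for the gap between the two barriers.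

What follows is electronic energy at ωB97M-V/def2-TZVP on geometries from B3LYP-D3(BJ)/def2-SVP in the gas phase wherever nothing else is named, with each barrier counted from the separated molecules. Each member's transition state is the exo one; the endo paths are not compared here. The blind forecast that the methyl member would have the lower barrier holds: the barrier in electronic energy above the separated molecules at ωB97M-V/def2-TZVP//B3LYP-D3(BJ)/def2-SVP in the gas phase for the methyl member, 20.3 kcal/mol, is lower than that for the hydrogen member, 21.9 kcal/mol. In the calculation, the barrier in electronic energy above the separated molecules at ωB97M-V/def2-TZVP//B3LYP-D3(BJ)/def2-SVP in the gas phase of the methyl member lies 1.6 kcal/mol below that of the hydrogen member. On the size of that gap, the blind forecast of 1.5 kcal/mol for the gap by which the methyl member would lie below the other, both barriers taken in electronic energy above the separated molecules at ωB97M-V/def2-TZVP//B3LYP-D3(BJ)/def2-SVP in the gas phase, came out 0.1 kcal/mol too small, which counts as a hit.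

Now to the two transition states, beginning with the carbon that carries the group. The charges are IAO charges and the bond orders are of Wiberg's kind, in the IAO basis, at B3LYP-D3(BJ)/def2-SVP. At that carbon, the charge on C6 at the transition state of the hydrogen member, -0.24 e, is more negative than that at the transition state of the methyl member, -0.05 e. O3, the atom coming in on C6, carries -0.32 e on O3 at the transition state of the methyl member, beside -0.30 e on O3 at the transition state of the hydrogen member. Across the other new bond sits N9, and the charge on N9 at the transition state of the methyl member, 0.03 e, is more negative than that at the transition state of the hydrogen member, 0.06 e. Turning to how far the bonds have come, the two members are about the same in the share of its change in bond order that C5-N9 has made, the share of its change in bond order that C6-O3 has made and the charge on C5, all at the transition state. Within the unsubstituted diene's reaction, at the transition state of the hydrogen member, C6-O3 is less advanced than C5-N9. On the position along the path, the transition state is early in both members.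

The step ends at the closed ring, and the reaction energy in electronic energy between the separate, relaxed molecules of the two sides at ωB97M-V/def2-TZVP//B3LYP-D3(BJ)/def2-SVP in the gas phase for the hydrogen member, -35.2 kcal/mol, is higher than that for the methyl member, -36.4 kcal/mol. A further pair of barriers comes from the method used for the geometries: the barrier in electronic energy above the separated molecules at B3LYP-D3(BJ)/def2-SVP in the gas phase for the hydrogen member, 11.6 kcal/mol, is higher than that for the methyl member, 10.4 kcal/mol.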